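Start with what sits on the reacting atoms in `C[C:4]#[N+:1][O-:9].COB(OC)[C:6]#[CH:5]>>COB(OC)[c:6]1[o:9][n:1][c:4](C)[cH:5]1`. Partner A is `C[C:4]#[N+:1][O-:9]`, which bears N1, C4 and O9, and partner B is `[CH:5]#[C:6]B(OC)OC`, which bears C5 and C6. In partner A a methyl group sits on C4, and N1 stands between C4 and O9, with a formal positive charge on N1 and a formal negative charge on O9. In partner B the end carbon C5 carries a hydrogen, while C6 carries the boron atom with its two methoxy groups.

The step drawn here, read from left to right, is a 1,3-dipolar cycloaddition of a nitrile oxide to an alkyne.

Which bonds have to form? Two bonds form. C4-C5 forms between the methyl-bearing carbon and the end carbon, and O9-C6 closes the ring between the oxygen and the boron-bearing carbon. The product ring has five atoms, O9, N1, C4, C5 and C6, with the boron group on C6 and the methyl group on C4.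

What would one expect from these structures alone? The forecaster reasoned that uniting two molecules would carry a penalty in entropy. The forecaster argued that the stiff alkyne would be a less willing partner than an alkene. The forecaster reasoned that the boron group would polarize the triple bond and make C5 the more electron-rich carbon, which is mistaken, since this group is a π acceptor and makes C5 the more electron-poor one. On the forecaster's premise, C4-C5 should develop first and leave O9-C6 to close later. The forecaster concluded that C4-C5 would be the shorter of the two forming bonds at the saddle point and the further along. The forecaster judged that the intrinsic barrier plus the entropic cost would give the free-energy barrier.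

How long are the two forming bonds at the saddle point? The reacting atoms form a ring of five there, and the optimised structure has lengths of 2.14 Å for C4-C5 and 2.52 Å for O9-C6 at the transition state. For the carbon-carbon distance, the forecast of 2.15 Å for C4-C5 is 0.01 Å longer than the calculated value and counts as a hit. The forecast of 2.45 Å for O9-C6 is 0.07 Å shorter than the calculated value and counts as a hit. The same two bonds end at C4-C5 at 1.43 Å at the product end of the path and O9-C6 at 1.36 Å.

How far has each bond come? Charges are IAO charges and bond orders are Wiberg bond orders in the IAO basis, at B3LYP-D3(BJ)/def2-SVP. The bond order of O9-C6 at the transition state, 0.15, is smaller than that of C4-C5, 0.29. C4-C5 has covered 24% of the way to its product bond order at the transition state, and O9-C6 has covered 13% of the way to its product bond order. Along the path O9-C6 lags behind C4-C5, with a synchronicity of 0.72 at the transition state. On the relative progress of the two bonds, the blind forecast that C4-C5 would be further along than O9-C6 at the transition state has the numbers leaning for it: they put C4-C5 ahead, though not by enough on every measure for a firm call. On average the two forming bonds stand at 18% of their change in bond order at the transition state, and the saddle point is early. The bonds already present in the partners stand, at that same point, at a bond order of 2.13 for C4-N1 at the transition state and a bond order of 2.59 for C5-C6.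

Does an intermediate come between the two closures? The path has a single stage.

Which partner gives electrons on the way to that point? The gap from the HOMO of partner A to the LUMO of partner B at B3LYP-D3(BJ)/def2-SVP, 6.4 eV, is smaller than the gap from the HOMO of partner B to the LUMO of partner A at B3LYP-D3(BJ)/def2-SVP, 8.5 eV. Partner A has given up 0.04 e of charge at the transition state, and partner B has taken up 0.04 e of charge at the transition state.

How high is the climb? Energies are given in free energy (low modes after Grimme, 1 M) at B3LYP-D3(BJ)/def2-TZVP//B3LYP-D3(BJ)/def2-SVP in the gas phase and a barrier is counted from the separated molecules, unless something else is named. The calculation gives a barrier of 20.4 kcal/mol above the separated molecules, in free energy (low modes after Grimme, 1 M) at B3LYP-D3(BJ)/def2-TZVP//B3LYP-D3(BJ)/def2-SVP in the gas phase. The blind forecast of 22.0 kcal/mol for the barrier in free energy (low modes after Grimme, 1 M) above the separated molecules at B3LYP-D3(BJ)/def2-TZVP//B3LYP-D3(BJ)/def2-SVP in the gas phase lies 1.6 kcal/mol over the calculated value and counts as a hit.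

Where does the step end? It ends with a -56.3 kcal/mol reaction energy between the separate, relaxed molecules of the two sides, in free energy (low modes after Grimme, 1 M) at B3LYP-D3(BJ)/def2-TZVP//B3LYP-D3(BJ)/def2-SVP in the gas phase.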